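`N[C:4](=[C:5](O)O)[CH2:2][CH:9]=O`

Four atoms carry all the change in this step: C2, C4, C5 and C9, which form a ring of four atoms at the saddle point. The reactant `N[C:4](=[C:5](O)O)[CH2:2][CH:9]=O` has the formyl carbon C9 attached to the methylene carbon C2, which is bonded to C4, and C4 is doubly bonded to C5, the carbon that bears two hydroxyl groups.

What has to happen to reach `N[C:4]([C:5](O)(O)[CH:9]=O)=[CH2:2]`? The formyl group moves from one end of the three-carbon unit to the other. C2-C9 breaks and C5-C9 forms. In the drawn structures C2-C4 rises to a double bond, while C5-C4 drops to a single bond. The amino group stays on C4 throughout, and both hydroxyl groups stay on C5.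

How high is the saddle point for such a shift, and how does that height depend on the level at which it is evaluated? A convention is needed here: energies are given in electronic energy at B3LYP-D3(BJ)/def2-SVP in the gas phase, unless something else is named, and a barrier is counted from the minimum at the reactant end of the path. The saddle point and the two minima beside it were optimised at B3LYP-D3(BJ)/def2-SVP, and the other levels are single points on those structures. For the formyl shift the calculation gives a 38.8 kcal/mol barrier in electronic energy above the minimum at the reactant end of the path at B3LYP-D3(BJ)/def2-SVP in the gas phase. For the change from reactant to product it gives a 2.7 kcal/mol reaction energy in electronic energy between the minima at the two ends of the path at B3LYP-D3(BJ)/def2-SVP in the gas phase.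

What does the dispersion term contribute? Leaving it out, the calculation gives a 38.8 kcal/mol barrier in electronic energy above the minimum at the reactant end of the path at B3LYP/def2-SVP//B3LYP-D3(BJ)/def2-SVP in the gas phase. As for the term itself, at B3LYP-D3(BJ)/def2-SVP, in electronic energy, the D3(BJ) dispersion term moves the barrier, counted from the minimum at the reactant end of the path, by 0.0 kcal/mol, which counts as about the same. The product end then comes out with a 2.9 kcal/mol reaction energy in electronic energy between the minima at the two ends of the path at B3LYP/def2-SVP//B3LYP-D3(BJ)/def2-SVP in the gas phase.

What does the next level give? The calculation yields a 38.7 kcal/mol barrier in electronic energy above the minimum at the reactant end of the path at M06-2X/def2-TZVP//B3LYP-D3(BJ)/def2-SVP in the gas phase. In the comparison, set against B3LYP-D3(BJ)/def2-SVP, M06-2X/def2-TZVP//B3LYP-D3(BJ)/def2-SVP moves the barrier, counted from the minimum at the reactant end of the path, by 0.1 kcal/mol, which counts as about the same, both in electronic energy in the gas phase. Between the two ends of the path it gives a 1.2 kcal/mol reaction energy in electronic energy between the minima at the two ends of the path at M06-2X/def2-TZVP//B3LYP-D3(BJ)/def2-SVP in the gas phase.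

And the remaining level? Here the calculation gives a 0.6 kcal/mol reaction energy in electronic energy between the minima at the two ends of the path at ωB97M-V/def2-TZVP//B3LYP-D3(BJ)/def2-SVP in the gas phase. For the formyl shift it gives a 38.2 kcal/mol barrier in electronic energy above the minimum at the reactant end of the path at ωB97M-V/def2-TZVP//B3LYP-D3(BJ)/def2-SVP in the gas phase. For this saddle point, set against B3LYP-D3(BJ)/def2-SVP, ωB97M-V/def2-TZVP//B3LYP-D3(BJ)/def2-SVP moves the barrier, counted from the minimum at the reactant end of the path, by 0.6 kcal/mol, which counts as about the same, both in electronic energy in the gas phase.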